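`c1[cH:7][c:8](-[c:2]2[cH:6]cc([n:10]2[CH2:9]c2nc(N)ccc2)-c2ccc(cc2)OC)[c:3](cc1)[Cl:1]`

The moving part is the chlorophenyl ring on C2 of a pyrrole ring, turning about C8-C2. The pyrrole also carries an aminopyridylmethyl group on N10 and a methoxyphenyl group on the other carbon beside N10, as the drawing displays: `c1[cH:7][c:8](-[c:2]2[cH:6]cc([n:10]2[CH2:9]c2nc(N)ccc2)-c2ccc(cc2)OC)[c:3](cc1)[Cl:1]`. The step is a turn around the bond that joins two aromatic rings, through the flat form. Of the four atoms beside the axis, N10 bears a methylene carbon, C6 bears a hydrogen, C3 bears a chlorine and C7 bears a hydrogen. The source of structures and energies is a neural network potential, OrbMol v2.

The forecast, made from the drawing alone, began by setting aside the methoxy and amino groups, which lay too far from the turning bond to matter directly. The forecaster placed the rings well away from coplanar at the start, with the chlorine on C3 and the methylene on N10 competing for space on opposite sides and conjugation too weak to flatten the pair, while the outward splay of the five-membered ring held the twist somewhat short of a right angle. The flat form in question looked the easier of the pair, with chlorine facing the small H6 on C6 and H7 on C7 facing the bulkier methylene on N10. The forecaster counted both contacts as simultaneous costs: the first resembled the price paid by a singly chlorinated biaryl, softened by the wide exterior angle of the ring, and the second added a little more, as a phenyl beside a substituted ring nitrogen already disliked planarity. Relief was expected from bending the bonds outward, tipping the methylene and rotating the pyridyl group away, and regained conjugation was thought to return a little energy at planarity. Together these reasons pointed to a moderate barrier.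

Gas-phase electronic energy is meant, counted from the starting minimum. The path passes through a saddle point 10.6 kcal/mol above the start. The path was followed from one initial conformer. For the barrier the forecast came to 10.0 kcal/mol, 0.6 kcal/mol too low. End minus start comes to 0.9 kcal/mol, and the two count as level. At the transition state C3 faces C6 and C7 faces N10. At the saddle point the angle between the two ring planes comes to 3°; it is about 70° before the turn and about 65° after the turn. The guess for the twist at the start, 65°, lay about 5° too narrow. The dihedral angle C3-C8-C2-N10 is -176° at the saddle point. Where C3 passes C6, the nearest approach is Cl1···H6 at 2.35 Å. At the saddle point, where C7 meets N10, H7···H9 is down to 1.84 Å. Before the turn the angle C3-C8-C2 is 122°, at the saddle point 124°, after the turn 123°. The potential was trained to match ωB97M-V in def2-TZVPD. C8-C2 stays at 1.48 Å throughout. A second flat form, C3 beside N10, was left out.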